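In `COC/[N:8]=[CH:5]/[N:9](C)[C:7](C)=O>>COC[N:8](/[CH:5]=[N:9]/C)[C:7](C)=O`, the molecule on the left carries an acetyl group and a methyl group on N9 and a methoxymethyl group on N8, with C5 between the two nitrogens. As drawn, from left to right, this step is a 1,3-shift of an acyl group between the two nitrogens of an amidine.

The reactant is an open chain, with no ring anywhere in it and no formal charge on any atom. N8 has two neighbours: C5, joined to it by a double bond, and the methylene carbon of the methoxymethyl group. That methylene carbon holds the ether oxygen, and the oxygen ends in a methyl group. C5 has one hydrogen and the two nitrogens as its neighbours. N9 has three neighbours, all joined by single bonds: C5, a methyl carbon and C7. C7 is the carbonyl carbon of the acetyl group, with a double bond to its oxygen and a single bond to a methyl group of its own. N8 and N9 are both bonded to C5, so C7 and N8 stand three bonds apart in the reactant.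

Four bonds change in this step. The new bond C7-N8 forms, and C7-N9 breaks. C5-N8 drops to a single bond, and N9-C5 rises to a double bond. The methoxymethyl group stays on N8, the methyl group stays on N9, the hydrogen stays on C5, and C7 keeps its oxygen and its methyl group.

The product `C/[N:9]=[CH:5]/[N:8](COC)[C:7](C)=O` is an isomer of the reactant, also an open chain. New in it are the three neighbours of N8, namely the methylene carbon, C7 and C5, and the two neighbours of N9, namely C5 and the methyl carbon.

Counted from the reactant at its lowest located minimum; in this class one molecule passes through the saddle point; all at B3LYP-D3(BJ)/def2-SVP, geometries and harmonic frequencies too, as an ideal gas at 298.15 K and 1 atm. The Gibbs free energy of activation is the electronic barrier plus the changes in zero-point energy and thermal enthalpy, plus the entropy term, which is minus the temperature times the change in entropy. A correction of -1.0 kcal/mol leads from 38.9 kcal/mol in electronic energy to 37.9 kcal/mol in free energy. 59 reactions counted for the class: a median correction of -1.3 kcal/mol, four in five between -2.1 kcal/mol and -0.5 kcal/mol; here it lies inside that range. Among these reactions a correction of -1.3 kcal/mol brought the electronic barrier to the one in free energy, within a margin of 0.8 kcal/mol, in at least four cases in five. 38.9 kcal/mol less 1.3 kcal/mol leaves 37.6 kcal/mol; computed: 37.9 kcal/mol; the gap, 0.3 kcal/mol, lies inside the margin.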